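`C1C[N+:9]([O-:6])=[CH:7]C1.C[C:4](CO)=[CH2:1]>>C[C@@:4]1(CO)[C@@H:7]2CCC[N:9]2[O:6][CH2:1]1`

`C1C[N+:9]([O-:6])=[CH:7]C1.CO[C:4](C)=[CH2:1]>>CO[C@@:4]1(C)[C@H:7]2CCC[N:9]2[O:6][CH2:1]1`

Taken from left to right as drawn, each of the two reactions is a 1,3-dipolar cycloaddition of a nitrone to an alkene.

One group differs between the two: the hydroxymethyl member has a hydroxymethyl group on C4 of the alkene, the methoxy member a methoxy group on that same atom. In the hydroxymethyl member a methylene carbon is bonded to C4 and carries the hydroxyl oxygen; in the methoxy member the oxygen itself is bonded to C4 and carries the methyl. Each left-hand side has two separate molecules. One is the same nitrone in both members: a ring of five atoms holding N9, with N9 positive, negative O6 on it, and a double bond from N9 to C7. The other is the alkene, with its double bond between C4 and the terminal methylene C1. Each right-hand side is one neutral molecule. Two bonds form in both members: C7-C4 and O6-C1. C7-N9 drops to a single bond, and so does C4-C1; no bond is lost outright. A new ring of five atoms closes, O6, C1, C4, C7 and N9, fused to the original ring along C7-N9. On the right-hand side the changed group sits on C4, now a ring atom bonded to both C7 and C1.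

The four numbers rest on the structures optimised at B3LYP-D3(BJ)/def2-SVP, on which the harmonic frequencies are computed at the same level; lower means further towards the negative; at 1.0 kcal/mol or less apart, two reaction energies are too close to call; what is compared throughout is the reaction energy at B3LYP-D3(BJ)/def2-SVP in the gas phase; one definition serves both members: right-hand side less left-hand side, taken between the separate, relaxed molecules of the two sides; a molecule's zero-point-corrected energy takes in, beside the electronic energy, the energy that its harmonic vibrations keep at absolute zero.

The hydroxymethyl member has a reaction energy of -24.8 kcal/mol in electronic energy, the methoxy member one of -20.7 kcal/mol; the difference comes to 4.1 kcal/mol, and the lower value belongs to the hydroxymethyl member.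

In the zero-point-corrected energy the reaction energy of the hydroxymethyl member is -20.4 kcal/mol and that of the methoxy member -16.9 kcal/mol: a difference of 3.5 kcal/mol, and the hydroxymethyl member lies lower.

Run the methoxy member's reaction forwards and the hydroxymethyl member's backwards, on paper: the energy of that exchange is the methoxy member's reaction energy less the hydroxymethyl member's.

Between electronic energy and the zero-point-corrected energy the shifts in reaction energy are +4.4 kcal/mol for the hydroxymethyl member, +3.8 kcal/mol for the methoxy member; the difference was +4.1 kcal/mol and becomes +3.5 kcal/mol: a change of 0.6 kcal/mol.

From 654 reactions of this class 542 pairs were formed and counted: 0.3 kcal/mol is the median size of a difference's change, 4.2 kcal/mol that of a reaction energy's shift; in eight pairs out of ten the change is 0.5 kcal/mol or less; a lower member can be named in electronic energy in 389 pairs: in the zero-point-corrected energy the same member is lower in 383, the other in none, and the call is too close in 6; this pair was itself counted for the class.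

For a pair of the class that was not counted, estimate the difference in the zero-point-corrected energy by the one in electronic energy; eight times out of ten the two lie within 0.5 kcal/mol; in 383 of the 389 ranked pairs the lower member stays the same; one reaction energy alone shifts by 4.2 kcal/mol in the median, at least double the 0.3 kcal/mol of a difference; the 0.5 kcal/mol reflects how the differences scatter, not how accurate the harmonic treatment is.

The rule, applied to this pair, misses by 0.6 kcal/mol, outside the 0.5 kcal/mol allowed; in electronic energy as in the zero-point-corrected energy, the lower reaction energy belongs to the hydroxymethyl member.

How often such an estimate holds was counted on some computed cases of the class; for further cases it may hold less often.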